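On the board we have `C[N:7](C)Cc1ccccc1Cl.[CH3:6][F:9]>>C[N+:7](C)(Cc1ccccc1Cl)[CH3:6].[F-:9]`, and we begin with what sits on the reacting atoms. N7 carries two methyl groups and a benzylic carbon. The ring that hangs from that benzylic carbon has a chlorine on the neighbouring ring position. C6 is a methyl carbon, with three hydrogens and F9 as its substituents. Reading across the arrow, N7-C6 forms and C6-F9 breaks, so two neutral molecules become a cation with four carbons on N7 and a fluoride anion.

As drawn, from left to right, this step is a Menshutkin reaction (an amine with an alkyl halide).

Before any number goes up, we ask how high this climb should be from the structures alone. The forecaster reasoned that methyl fluoride was the least reactive methyl halide. It argued that the carbon-fluorine bond was strong and that fluoride was a poor leaving group. The forecaster thought the ring chlorine would withdraw electron density inductively. It expected the benzyl group and that chlorine to reduce the nucleophilicity of N7 slightly. The forecaster concluded that the barrier would lie above those of the heavier halides.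

What about the far end of the step? The forecaster argued that the strong bond being lost and the weak solvation of fluoride would count against the products. It expected the new nitrogen-carbon bond and the solvation of the cation to compensate in part. The forecaster concluded that the step would end uphill in electronic energy.

Now we fix our terms, ahead of the first energy on the board: energies are given in electronic energy at ωB97M-V/def2-TZVP//B3LYP-D3(BJ)/ma-def2-SVP (with p functions on hydrogen) in a conductor-like polarizable continuum model of acetonitrile, unless something else is named, and a barrier is counted from the separated molecules; the geometries were optimised in that medium too.

So how high is the climb to the saddle point? The calculation finds a 21.1 kcal/mol barrier in electronic energy above the separated molecules at ωB97M-V/def2-TZVP//B3LYP-D3(BJ)/ma-def2-SVP (with p functions on hydrogen) in a conductor-like polarizable continuum model of acetonitrile. The blind forecast of 34.0 kcal/mol for the barrier in electronic energy above the separated molecules at ωB97M-V/def2-TZVP//B3LYP-D3(BJ)/ma-def2-SVP (with p functions on hydrogen) in a conductor-like polarizable continuum model of acetonitrile lies 12.9 kcal/mol over the calculated value.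

The next thing we vary is the level of theory: keeping the structures of the saddle point and of the minima on both sides as B3LYP-D3(BJ)/ma-def2-SVP (with p functions on hydrogen) gave them, the barrier in electronic energy above the separated molecules in a conductor-like polarizable continuum model of acetonitrile is 14.6 kcal/mol at B3LYP-D3(BJ)/ma-def2-SVP (with p functions on hydrogen), 22.5 kcal/mol at M06-2X/def2-TZVP, 21.3 kcal/mol at ωB97X-D/def2-TZVP and 21.1 kcal/mol at ωB97M-V/def2-TZVP.

We turn last to the surrounding medium, with three cases to write side by side on the board. Going from the gas phase to a conductor-like polarizable continuum model of dichloromethane at B3LYP-D3(BJ)/ma-def2-SVP (with p functions on hydrogen), both on the geometries optimised in a conductor-like polarizable continuum model of acetonitrile, in electronic energy, lowers the barrier, counted from the separated molecules, by 11.9 kcal/mol. Next, going from the gas phase to a conductor-like polarizable continuum model of acetonitrile at B3LYP-D3(BJ)/ma-def2-SVP (with p functions on hydrogen), both on the geometries optimised in a conductor-like polarizable continuum model of acetonitrile, in electronic energy, lowers the barrier, counted from the separated molecules, by 13.4 kcal/mol. And for the third case, going from the gas phase to a conductor-like polarizable continuum model of water at B3LYP-D3(BJ)/ma-def2-SVP (with p functions on hydrogen), both on the geometries optimised in a conductor-like polarizable continuum model of acetonitrile, in electronic energy, lowers the barrier, counted from the separated molecules, by 13.6 kcal/mol.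

Where does the step lead? The path ends with a reaction energy in electronic energy between the minima at the two ends of the path at ωB97M-V/def2-TZVP//B3LYP-D3(BJ)/ma-def2-SVP (with p functions on hydrogen) in a conductor-like polarizable continuum model of acetonitrile that comes to 1.5 kcal/mol. We also note a reaction energy in electronic energy between the minima at the two ends of the path at B3LYP-D3(BJ)/ma-def2-SVP (with p functions on hydrogen) in a conductor-like polarizable continuum model of acetonitrile that comes to -8.3 kcal/mol. The two sides then show a reaction energy in electronic energy between the separate, relaxed molecules of the two sides at ωB97M-V/def2-TZVP//B3LYP-D3(BJ)/ma-def2-SVP (with p functions on hydrogen) in a conductor-like polarizable continuum model of acetonitrile that comes to 4.5 kcal/mol. The blind forecast of 6.0 kcal/mol for the reaction energy in electronic energy between the separate, relaxed molecules of the two sides at ωB97M-V/def2-TZVP//B3LYP-D3(BJ)/ma-def2-SVP (with p functions on hydrogen) in a conductor-like polarizable continuum model of acetonitrile lies 1.5 kcal/mol over the calculated value and counts as a hit. The def2-TZVP basis has no diffuse functions, and so puts the fluoride ion too high in energy. B3LYP-D3(BJ)/ma-def2-SVP has them, and is the better guide here: it gives this step an electronic reaction energy of -8.3 kcal/mol between the two ends of the path, which is downhill, not uphill.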